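`O=[C:6]=[CH2:3].N#C[C:8]#[CH:1]>>N#C[C:8]1=[CH:1][CH2:3][C:6]1=O`

`O=[C:6]=[CH2:3].c1coc([C:8]#[CH:1])c1>>O=[C:6]1[CH2:3][CH:1]=[C:8]1c1ccco1`

The two reactions drawn here belong to one class: read from left to right, each is a [2+2] cycloaddition of a ketene with an alkyne to a cyclobutenone.

The ketene is the same molecule in the cyano member and in the 2-furyl member: a methylene carbon, C3, is double-bonded to the carbonyl carbon, C6, which carries the oxygen. In each alkyne, C1 is the terminal carbon and bears a hydrogen, while C8 is the internal carbon, joined to C1 by the triple bond. Two new carbon-carbon bonds form in both reactions: C3-C1 forms between the methylene carbon and the terminal alkyne carbon, and C6-C8 forms between the carbonyl carbon and the internal alkyne carbon. No two atoms bonded in the reactants come apart. C3-C6, drawn double in the ketene, drops to a single bond, and C8-C1, drawn triple in the alkyne, stands as a double bond in the product. The one group that is changed sits directly on C8, an atom that gains a bond: a cyano group in the cyano member, and in the 2-furyl member a furan ring attached through the ring carbon next to its oxygen. Each product is a cyclobutenone, a four-membered ring of C1, C3, C6 and C8, with the carbonyl at C6, the methylene at C3 and the changed group on the ring double bond at C8.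

A gap is called only where it is larger than 1.0 kcal/mol; the kind of energy and the level stay the same throughout: electronic energy, at B3LYP-D3(BJ)/def2-SVP; each structure is the one optimised in the gas phase, with the solvent model added by a single-point calculation; the zero of both barriers is the separated molecules.

In the gas phase, the cyano member has a barrier of 30.6 kcal/mol and the 2-furyl member one of 25.2 kcal/mol: the 2-furyl member has the lower barrier, by 5.4 kcal/mol.

The cyano member's barrier stands at 30.5 kcal/mol and the 2-furyl member's at 24.8 kcal/mol in a conductor-like polarizable continuum model of toluene: the 2-furyl member has the lower barrier, by 5.7 kcal/mol.

Set against the gas phase, the conductor-like model of toluene moves the cyano member's barrier by -0.1 kcal/mol and the 2-furyl member's by -0.4 kcal/mol; the gap, the 2-furyl member's barrier less the cyano member's, goes from -5.4 kcal/mol to -5.7 kcal/mol: a move of 0.3 kcal/mol.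

Across 66 counted pairs of 59 reactions in this class, the median size of a barrier's move is 0.8 kcal/mol, that of a gap's move 0.3 kcal/mol; 0.8 kcal/mol or less is the move of eight gaps in ten; of the 57 pairs whose gap is called in the gas phase, the order in the conductor-like model of toluene is the same in 56, the reverse in none and too close to call in 1; the count takes in this pair too.

Turning to a further pair of the class, carry the gap over from the gas phase to the conductor-like model of toluene unchanged and allow 0.8 kcal/mol, which covers eight cases of ten; a single barrier is another matter: its median move, 0.8 kcal/mol, is at least twice the gap's, 0.3 kcal/mol; how true the continuum model is lies outside these numbers.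

This pair's gap moves by 0.3 kcal/mol, within the allowance of 0.8 kcal/mol; and the order stands: the lower barrier is the 2-furyl member's in the gas phase and in the conductor-like model of toluene.

How often such an estimate holds was counted on some computed cases of the class; for further cases it may hold less often.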